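Phenoxy member: `O=[C:4]1[CH:2]=[C:3](Cl)[C@@H:1]1Oc1ccccc1>>O=[C:4]=[CH:2]/[C:3](Cl)=[CH:1]/Oc1ccccc1`. Bromo member: `O=[C:4]1[CH:2]=[C:3](Cl)[C@H:1]1Br>>O=[C:4]=[CH:2]/[C:3](Cl)=[CH:1]/Br`. One class holds both reactions shown: taken from left to right as drawn, either one is an electrocyclic ring opening of a cyclobutenone to a vinylketene.

Single change between the two: the group on C1, a phenoxy group in the phenoxy member and a bromine atom in the bromo member. In the phenoxy member the oxygen of that group is the atom bonded to C1, and the benzene ring hangs on that oxygen.

Left-hand side of each: a cyclobutenone, a four-membered carbon ring with a carbonyl group and a ring double bond. Going round the ring: C1, C3, C2, C4, back to C1. Chlorine is on C3, the carbonyl oxygen on C4. Right-hand side of each: a vinylketene, an open chain running from the carbonyl oxygen through C4, C2 and C3 to C1.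

Bond changes, the same for both members. C4-C1 breaks, and the ring is gone. C4-C2 rises to a double bond. C3-C1 rises to a double bond. C2-C3 drops to a single bond.

Where the changed group sits: directly on an atom whose bonds change, on both sides. On the left, C1 is a ring carbon bonded to C3 and C4. On the right, C1 is the chain end, double-bonded to C3.

One definition serves both members: right-hand side less left-hand side, taken between the reactant and the product, each at its lowest located minimum; the reaction energies compared are electronic ones, from the single level B3LYP-D3(BJ)/def2-SVP; reaction energies are ranked with their signs, the more negative being the lower, and not ranked at 1.0 kcal/mol or less apart; in the solvent model no structure is relaxed again: reactants and products stand as optimised in the gas phase. Taken in the gas phase, the reaction energy is -3.6 kcal/mol in the phenoxy member's case and -2.6 kcal/mol in the bromo member's; neither is named as the lower, since 1.0 kcal/mol is too close to call. In a conductor-like polarizable continuum model of toluene, -3.3 kcal/mol is computed as the reaction energy of the phenoxy member, -1.8 kcal/mol as that of the bromo member: the phenoxy member is lower in reaction energy by 1.5 kcal/mol. The difference, the bromo member's reaction energy less the phenoxy member's, is what a formal exchange would cost or give: the bromo member's reaction forwards together with the phenoxy member's backwards. The phenoxy member's reaction energy shifts by +0.3 kcal/mol between the gas phase and the conductor-like model of toluene; the bromo member's shifts by +0.8 kcal/mol; the difference between the two changes by 0.5 kcal/mol, from +1.0 kcal/mol to +1.5 kcal/mol. For 275 counted pairs from 256 reactions of the class, a pair's difference changes by a median of 0.3 kcal/mol, against 1.0 kcal/mol for a reaction energy alone, both as sizes; in eight pairs out of ten the change is 0.5 kcal/mol or less; a lower member can be named in the gas phase in 198 pairs: in the conductor-like model of toluene the same member is lower in 188, the other in none, and the call is too close in 10; this pair is one of the pairs counted for the class. For a pair of the class that was not counted, take the difference as it stands in the gas phase and use that value in the conductor-like model of toluene: eight pairs out of ten stay within 0.5 kcal/mol; of the 198 ranked pairs the ranking survives in 188; single reaction energies are shifted at least twice as much, 1.0 kcal/mol against 0.3 kcal/mol in the median; the accuracy of the continuum model is not what these counts test. This pair: a change of 0.5 kcal/mol in the difference, within the 0.5 kcal/mol that covers eight pairs in ten; in the gas phase no lower member can be named, while in the conductor-like model of toluene the phenoxy member lies lower.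

How often such an estimate holds was counted on some computed cases of the class; for further cases it may hold less often.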